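`COC(=O)[C:1](/[CH:4]=[CH:3]/c1c(F)c(F)c(F)c(F)c1F)=[N+:7]=[N-:9]`

Notes to self, drawing before numbers. C1 is the busy carbon: it carries the methyl ester group and the diazo nitrogens, with N7 bound to C1 and N9 at the terminus, and it is also joined to C4. C4 carries one hydrogen and is double-bonded to C3, and C3 carries one hydrogen and the pentafluorophenyl group. So the ester group sits on C1, right at the diazo end, and the aryl ring sits on C3, the outer end of the alkene. N7 has the formal plus charge and N9 the formal minus charge.

The reaction as drawn: `COC(=O)[C:1](/[CH:4]=[CH:3]/c1c(F)c(F)c(F)c(F)c1F)=[N+:7]=[N-:9]>>COC(=O)[C:1]1=[CH:4][C@@H:3](c2c(F)c(F)c(F)c(F)c2F)[N:9]=[N:7]1`. As drawn, from left to right, this step is a 1,5-electrocyclisation of a vinyldiazo compound to a 3H-pyrazole.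

Now read the two sides against each other. The product holds a five-membered ring with two adjacent nitrogens, a carbon-carbon double bond in the ring, and one ring carbon with a hydrogen and the aryl group on it. One bond is drawn as new: C3-N9 forms, and it ties the terminal nitrogen to the outer alkene carbon. C4-C1 rises to a double bond, and C3-C4 and C1-N7 each drop to a single bond. The formal charges on N7 and N9 are gone in the product, where the two nitrogens are joined by a double bond. The ester group stays on C1, the aryl group stays on C3, and C3 is a stereocentre in the product.

Two bits of bookkeeping for what comes next. Barriers are counted from the minimum at the reactant end of the path; unless something else is named they are given in electronic energy, in the gas phase, at B3LYP-D3(BJ)/def2-SVP. Bond orders are Wiberg bond orders in the IAO basis.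

The bond to watch along the path is C3-N9. How far apart are C3 and N9 on the climb, and what bond order stands between them? At 25% of the stretch of the path in which the bonds change the electronic energy at B3LYP-D3(BJ)/def2-SVP in the gas phase is 25.3 kcal/mol above the minimum at the reactant end of the path, with C3-N9 at 2.37 Å (bond order 0.22).

Where along that stretch does the transition state lie? The transition state lies at 45% of the stretch of the path in which the bonds change. Judged by how far the bond changes have come, the transition state is central, and the path has a single stage.

How high is it? The climb comes out as a 27.8 kcal/mol barrier in electronic energy above the minimum at the reactant end of the path at B3LYP-D3(BJ)/def2-SVP in the gas phase. Beside it stands a 27.9 kcal/mol barrier in electronic energy above the minimum at the reactant end of the path at ωB97M-V/def2-TZVP//B3LYP-D3(BJ)/def2-SVP in the gas phase.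

Where does C3-N9 pass the middle of its change? C3-N9 reaches half of its change at 52% of the stretch of the path in which the bonds change.

And what does C3-N9 look like past the saddle point? At 75% of the stretch of the path in which the bonds change the electronic energy at B3LYP-D3(BJ)/def2-SVP in the gas phase is 23.0 kcal/mol above the minimum at the reactant end of the path, with C3-N9 at 1.82 Å (bond order 0.75). The point at 75% of that stretch is not the path's end: its energy stands 14.4 kcal/mol above the minimum at the product end of the path. The step has an 8.6 kcal/mol reaction energy in electronic energy between the minima at the two ends of the path at B3LYP-D3(BJ)/def2-SVP in the gas phase. This step's reaction energy is better taken from ωB97M-V/def2-TZVP, which on the same geometries gives -1.3 kcal/mol.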